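A: In the ring of `O=[S@:7]1[CH2:9][CH:1]=[CH:3][C@H:5](c2ccc(F)cc2)[O:2]1`, C5 carries the fluorophenyl group and is bonded to O2. C9 is a methylene end bonded to S7, and S7 also bears an exocyclic oxygen. C1 and C3 share the ring double bond.

B: Which bonds change?

A: As drawn, the step runs `O=[S@:7]1[CH2:9][CH:1]=[CH:3][C@H:5](c2ccc(F)cc2)[O:2]1>>O=[S:7]=[O:2].Fc1ccc(/[CH:5]=[CH:3]/[CH:1]=[CH2:9])cc1`. As drawn, from left to right, this step is a retro-hetero-Diels-Alder loss of sulfur dioxide from a sultine to a diene. C9-S7 and C5-O2 break, C1-C3 drops to a single bond, and C9-C1, C3-C5 and S7-O2 each rise to a double bond.

B: What would one expect from the structures alone?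

A: The forecaster reasoned that the aryl group at C5 and the weak ring bonds to sulfur should make this loss of sulfur dioxide easier than the same cleavage in a ring of carbon alone. For the overall energy, the forecaster thought that breaking two sigma bonds should cost energy. It expected the sulfur-oxygen double-bond character and the conjugation of the aryl diene to repay only part of that cost. The forecaster concluded that the step should stay uphill.

B: How high is the barrier, then?

A: Barriers are counted from the reactant at its lowest located minimum; unless something else is named they are given in electronic energy, in the gas phase, at ωB97M-V/def2-TZVP//B3LYP-D3(BJ)/def2-SVP. The calculation gives a 20.8 kcal/mol barrier in electronic energy above the reactant at its lowest located minimum at ωB97M-V/def2-TZVP//B3LYP-D3(BJ)/def2-SVP in the gas phase. The blind forecast of 24.0 kcal/mol for the barrier in electronic energy above the reactant at its lowest located minimum at ωB97M-V/def2-TZVP//B3LYP-D3(BJ)/def2-SVP in the gas phase came out 3.2 kcal/mol too high.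

B: Does the count have another starting point?

A: Yes, the path itself supplies one, with a 20.7 kcal/mol barrier in electronic energy above the minimum at the reactant end of the path at ωB97M-V/def2-TZVP//B3LYP-D3(BJ)/def2-SVP in the gas phase.

B: And other levels on the same geometries?

A: With the saddle point and the minima on both sides kept as optimised at B3LYP-D3(BJ)/def2-SVP, the barrier in electronic energy above the reactant at its lowest located minimum in the gas phase comes to 15.2 kcal/mol at B3LYP-D3(BJ)/def2-SVP, 10.5 kcal/mol at B3LYP-D3(BJ)/def2-TZVP, 23.8 kcal/mol at ωB97X-D/def2-SVP and 20.8 kcal/mol at ωB97M-V/def2-TZVP.

B: Against the geometry's own level, what are the shifts?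

A: Going from B3LYP-D3(BJ)/def2-SVP to B3LYP-D3(BJ)/def2-TZVP//B3LYP-D3(BJ)/def2-SVP, in electronic energy in the gas phase, lowers the barrier, counted from the reactant at its lowest located minimum, by 4.7 kcal/mol. On the other side, going from B3LYP-D3(BJ)/def2-SVP to ωB97X-D/def2-SVP//B3LYP-D3(BJ)/def2-SVP, in electronic energy in the gas phase, raises the barrier, counted from the reactant at its lowest located minimum, by 8.6 kcal/mol.

B: What does a continuum medium do?

A: Going from the gas phase to a conductor-like polarizable continuum model of acetonitrile at B3LYP-D3(BJ)/def2-SVP, in electronic energy, moves the barrier, counted from the reactant at its lowest located minimum, by 0.6 kcal/mol, which counts as about the same. With the second model, going from the gas phase to the SMD (solvation model based on density) continuum model of acetonitrile at B3LYP-D3(BJ)/def2-SVP, in electronic energy, moves the barrier, counted from the reactant at its lowest located minimum, by 0.5 kcal/mol, which counts as about the same.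

B: And the other medium?

A: Going from the gas phase to a conductor-like polarizable continuum model of toluene at B3LYP-D3(BJ)/def2-SVP, in electronic energy, moves the barrier, counted from the reactant at its lowest located minimum, by 0.3 kcal/mol, which counts as about the same. Again with the second model, going from the gas phase to the SMD (solvation model based on density) continuum model of toluene at B3LYP-D3(BJ)/def2-SVP, in electronic energy, moves the barrier, counted from the reactant at its lowest located minimum, by 0.2 kcal/mol, which counts as about the same.

B: Where does the step lead?

A: The path ends with a reaction energy of 4.8 kcal/mol in electronic energy between the minima at the two ends of the path at ωB97M-V/def2-TZVP//B3LYP-D3(BJ)/def2-SVP in the gas phase. The geometry's own method has a reaction energy of 3.8 kcal/mol in electronic energy between the minima at the two ends of the path at B3LYP-D3(BJ)/def2-SVP in the gas phase. The products, once apart, show a reaction energy of 6.5 kcal/mol in electronic energy between the separate, relaxed molecules of the two sides at ωB97M-V/def2-TZVP//B3LYP-D3(BJ)/def2-SVP in the gas phase. The blind forecast of 8.0 kcal/mol for the reaction energy in electronic energy between the separate, relaxed molecules of the two sides at ωB97M-V/def2-TZVP//B3LYP-D3(BJ)/def2-SVP in the gas phase came out 1.5 kcal/mol too high, which counts as a hit.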